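The bonds to be made and broken in this step are read from the reaction as drawn, `O/[CH:2]=[CH:7]\[CH3:9].CC1(N)[N:3]=[CH:5]1>>CC1(N)[NH:3][CH:5]1[CH:2](O)[CH:7]=[CH2:9]`: C5-C2 and N3-H9 are to be made, and C9-H9 is to be broken. By its class are meant the steps of two public data sets, computed anew, that share its pattern of bonds formed, broken and changed in order between the same elements. The enol `[CH3:9]/[CH:7]=[CH:2]\O` is an open chain of C2, C7 and C9. C2 stands at one end of the chain and bears the hydroxyl group and one hydrogen; a double bond joins it to C7, which bears one hydrogen. C7 is singly bonded to C9, the methyl carbon at the other end of the chain, and H9 is one of the three hydrogens on C9. The double bond is drawn with the hydroxyl group and C9 cis to each other. The other reactant, `CC1(N)[CH:5]=[N:3]1`, is an azirine, a three-membered ring of N3, C5 and one unlabelled carbon. A double bond joins C5 and N3; C5 bears one hydrogen, and N3 bears nothing beyond its two ring bonds. The unlabelled ring carbon carries a methyl group and an amino group. Neither reactant bears a formal charge. In this step C2 takes up a new bond to C5, and H9 passes from C9 to N3. The C2-C7 bond drops to a single bond, the C9-C7 bond rises to a double bond, and the C5-N3 bond drops to a single bond. At the saddle point the reacting atoms C5, C2, C7, C9, H9 and N3 form a ring of six atoms. The product, `[CH2:9]=[CH:7][CH:2](O)[CH:5]1[NH:3]C1(C)N`, is an aziridine: N3 now bears the former H9, and C5 now bears C2, which carries the hydroxyl group, one hydrogen and a vinyl group made up of C7 and C9. Gas phase, electronic energies, barriers from the separated molecules; the geometries come from B3LYP-D3(BJ)/def2-SVP. The barrier of this step: 26.0 kcal/mol at M06-2X/def2-TZVP; 27.3 kcal/mol at ωB97M-V/def2-TZVP; the move, +1.3 kcal/mol. Among the 52 steps of its class computed alike the median move is +1.4 kcal/mol; between +0.3 kcal/mol and +2.1 kcal/mol lie eight of ten: this step lies inside that span. The barrier at M06-2X/def2-TZVP with the class's median added came within 1.1 kcal/mol of the barrier at ωB97M-V/def2-TZVP in eight of ten or more of these steps: allow for as much on a next step of the class. For this step too the sum came within the allowance: 27.4 kcal/mol, 0.1 kcal/mol from its barrier at ωB97M-V/def2-TZVP; taken as it is, the barrier at M06-2X/def2-TZVP misses that at ωB97M-V/def2-TZVP by 1.3 kcal/mol; this step is one of the 52 steps counted.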